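The forecaster could see the structures, the bonds that change, the level and the medium, and it could see no number of the calculation. It had no energy, no length and no bond order in front of it. What, then, can be read off the drawing? The reactant is `[N-:2]=[N+:6]=[CH:3][C:4](=O)[CH2:9]C(F)F`. In it C3 bears N6, N6 bears N2, and C3 is joined to the carbonyl carbon C4. C4 is also joined to C9, the methylene carbon of the difluoroethyl chain. On the other side stand dinitrogen, `[N:2]#[N:6]`, and `O=[C:4]=[CH:3][CH2:9]C(F)F`. As drawn, from left to right, this step is a Wolff rearrangement. One bond forms and two break: C9-C3 forms, while C9-C4 and C3-N6 break. In the same step C4-C3 rises to a double bond and N6-N2 to a triple bond.

The drawing leaves three things open: how high the barrier stands, how long the changing bonds are at the saddle point, and where on the path that saddle point lies. How high should the climb be? The forecaster reasoned that conjugation with the carbonyl stabilised the diazo group, and that this stabilisation must be paid for as C3-N6 breaks. It argued that this payment would keep the barrier above that of a simple bond scission. It thought the fluorines, one carbon removed from C9, should weaken the migration only slightly through induction. The forecaster concluded that the barrier should lie in the range of concerted alkyl shifts with dinitrogen loss.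

What should the saddle point look like? The forecaster expected the departure of dinitrogen to run ahead of the migration. It pictured C3-N6 as stretched at that point. It pictured C9 as having only begun to lean toward C3, and it expected C9-C3 to stay long. The forecaster concluded that a leaving group well on its way and a partly developed migration would put the transition state near the middle of the path.

What does the calculation say to each of these? Before any energy can mean something, its terms have to be fixed: the level is ωB97M-V/def2-TZVP//B3LYP-D3(BJ)/def2-SVP in the gas phase and the energies are given in electronic energy, unless something else is named; a barrier is counted from the reactant at its lowest located minimum. The balance of the whole step comes to a reaction energy of -33.7 kcal/mol in electronic energy between the separate, relaxed molecules of the two sides at ωB97M-V/def2-TZVP//B3LYP-D3(BJ)/def2-SVP in the gas phase. Next comes the barrier, and a sceptic has two questions about it. Does the surrounding medium change it? Going from the gas phase to the SMD (solvation model based on density) continuum model of acetonitrile at B3LYP-D3(BJ)/def2-SVP, in electronic energy, moves the barrier, counted from the reactant at its lowest located minimum, by 0.9 kcal/mol, which counts as about the same. Going from the gas phase to the SMD (solvation model based on density) continuum model of toluene at B3LYP-D3(BJ)/def2-SVP, in electronic energy, raises the barrier, counted from the reactant at its lowest located minimum, by 1.1 kcal/mol. And how much does the answer hang on the method used for the energy? The barrier in electronic energy above the reactant at its lowest located minimum in the gas phase, always with the saddle point and the minima on both sides as optimised at B3LYP-D3(BJ)/def2-SVP, comes to 44.6 kcal/mol at B3LYP-D3(BJ)/def2-SVP, 38.2 kcal/mol at M06-2X/def2-TZVP, 43.7 kcal/mol at PBE0-D3(BJ)/def2-TZVP, 45.3 kcal/mol at ωB97X-D/def2-SVP and 34.1 kcal/mol at ωB97M-V/def2-TZVP. The blind forecast of 27.0 kcal/mol for the barrier in electronic energy above the reactant at its lowest located minimum at ωB97M-V/def2-TZVP//B3LYP-D3(BJ)/def2-SVP in the gas phase lies 7.1 kcal/mol under the calculated value.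

How long are the changing bonds at the saddle point? The bond to the leaving nitrogen runs from a C3-N6 distance of 1.31 Å at the reactant end of the path to a C3-N6 distance of 2.25 Å at the transition state. The forecast of 1.95 Å for C3-N6 is 0.30 Å shorter than the calculated value. For the new carbon-carbon bond, the path offers a C9-C3 distance of 1.51 Å at the product end of the path and a C9-C3 distance of 2.19 Å at the transition state. The forecast of 2.15 Å for C9-C3 is 0.04 Å shorter than the calculated value and counts as a hit. The bond that C9 gives up runs from a C9-C4 distance of 1.52 Å at the reactant end of the path to a C9-C4 distance of 1.60 Å at the transition state.

Lengths alone leave one question open: how far has each bond come? For what follows, charges are IAO charges and bond orders are Wiberg bond orders in the IAO basis, at B3LYP-D3(BJ)/def2-SVP. Two atoms of the breaking bond can be checked for charge. The optimised structures give a charge of 0.26 e on N6 at the reactant end of the path and a charge of 0.04 e on N6 at the transition state. Beside these stand a charge of -0.29 e on C3 at the reactant end of the path and a charge of -0.21 e on C3 at the transition state. The bonds themselves come next. The saddle point has C3-N6 with a bond order of 0.18, C9-C3 with a bond order of 0.19 and C9-C4 with a bond order of 0.78. C3-N6 has made 87% of its change in bond order. Across the migrating carbon, C9-C3 has made 19% of its change in bond order, and C9-C4 has made 19% of its change in bond order. Along the path the bonds change in one stage. On average the three forming and breaking bonds stand at 42% of their change in bond order at the transition state. The blind forecast that the transition state would be central holds: the transition state is central.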